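I start with what is drawn. One partner is `CC(C)[C:3]#[N+:5][O-:6]`. C3 carries an isopropyl group and is triply bonded to N5. N5 has a formal positive charge, and O6, at the end of the chain, a formal negative one. The other partner is `C/[CH:9]=[CH:2]/C=O`. C9 bears a methyl group. C2 bears the aldehyde group. C2 and C9 are joined by a double bond, and the two substituents sit trans across it.

The product is `CC(C)[C:3]1=[N:5][O:6][C@@H:9](C)[C@@H:2]1C=O`. I read off the ring: C3, N5, O6, C9, C2, and back to C3. Five atoms. So two bonds form. C3-C2 forms, a new carbon-carbon bond. O6-C9 forms, a new carbon-oxygen bond. C3-N5 drops to a double bond. C2-C9 drops to a single bond. The aldehyde-bearing carbon ends up next to the isopropyl-bearing carbon, and the methyl-bearing carbon ends up on oxygen. The reacting atoms form a ring of five atoms at the transition state, and the aldehyde's carbonyl group is s-trans to the reacting C2-C9 double bond.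

Now my questions. Where do the atoms stand at the reactant end of the path? Where along the path does the transition state lie? How high is it? How far has each of the two new bonds come there? Does the path run in one stage or in two?

I need conventions before any number. For the bonds, charges are IAO charges and bond orders are Wiberg bond orders in the IAO basis. For the energies, unless something else is named, an energy here is an electronic energy at B3LYP-D3(BJ)/def2-SVP in the gas phase, and a barrier is counted from the complex of the two partners.

I go to the reactant end and look at the two gaps that must close, carbon to carbon and oxygen to carbon. In the calculation, 1% into the stretch of the path in which the bonds change, the electronic energy at B3LYP-D3(BJ)/def2-SVP in the gas phase stands at 7.0 kcal/mol above the complex of the two partners; C3-C2 is 2.63 Å long (bond order 0.04), O6-C9 is 2.53 Å long (0.07).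

Next I want the top of the path. Where is it? By the computed path, the transition state comes at 39% of the stretch of the path in which the bonds change. What does that say about its character? Judged by how far the bond changes have come, the transition state is early. I look at both gaps at the top itself: 39% into the stretch of the path in which the bonds change, the electronic energy at B3LYP-D3(BJ)/def2-SVP in the gas phase stands at 14.3 kcal/mol above the complex of the two partners; C3-C2 is 2.22 Å long (bond order 0.27), O6-C9 is 2.18 Å long (0.28).

Which of the two new bonds has come further at that point? The computed bond orders say that at the transition state, O6-C9 and C3-C2 are about equally far along.

Is there a second stage hiding beyond the top? The path has a single stage.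

I move on toward the product side. The thing to watch is again the pair of closing gaps, and where the energy stands against the complex. There, 73% into the stretch of the path in which the bonds change, the electronic energy at B3LYP-D3(BJ)/def2-SVP in the gas phase stands at 0.1 kcal/mol above the complex of the two partners; C3-C2 is 1.84 Å long (bond order 0.72), O6-C9 is 1.85 Å long (0.64).

I also want the midpoint of each bond's change. For the carbon-carbon bond, C3-C2 is half changed at 55% of the stretch of the path in which the bonds change. For the carbon-oxygen bond, O6-C9 is half changed at 56% of that stretch.

That leaves the height. The path's own top amounts to a 14.3 kcal/mol barrier in electronic energy above the complex of the two partners at B3LYP-D3(BJ)/def2-SVP in the gas phase. On the same geometries, the second level yields a 16.4 kcal/mol barrier in electronic energy above the complex of the two partners at ωB97M-V/def2-TZVP//B3LYP-D3(BJ)/def2-SVP in the gas phase.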